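`C/[C:4](C1OCCO1)=[S+:9]\[O-:8].FC(F)[C:7]#[CH:3]`

The ring in which the bonds change has five atoms: C4, S9 and O8 from one molecule, C3 and C7 from the other. The sulfur compound is `C/[C:4](C1OCCO1)=[S+:9]\[O-:8]`. Its C4 is doubly bonded to S9, and S9 also carries O8. As drawn, S9 has a formal plus charge and O8 a formal minus charge. C4 has two groups besides that double bond: a methyl group and a cyclic acetal. The acetal is a five-membered ring of two oxygens and three carbons, and it is attached through the carbon that sits between its two oxygens. Across the carbon-sulfur double bond, the drawing puts the acetal group trans to O8 and the methyl group cis to it.

The other molecule is `FC(F)[C:7]#[CH:3]`, a three-carbon chain with a triple bond between C3 and C7. C3 is the end of the chain and carries one hydrogen. C7 carries the difluoromethyl group.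

Now the reaction itself, `C/[C:4](C1OCCO1)=[S+:9]\[O-:8].FC(F)[C:7]#[CH:3]>>C[C@@:4]1(C2OCCO2)[S:9][O:8][CH:3]=[C:7]1C(F)F`. The new bond C4-C7 forms, and the new bond O8-C3 forms. C4-S9 drops to a single bond. The triple bond C7-C3 drops to a double bond. S9 and O8 are bonded to each other in both drawings.

The product is `C[C@@:4]1(C2OCCO2)[S:9][O:8][CH:3]=[C:7]1C(F)F`, a neutral five-membered ring with the sulfur and the oxygen side by side. C4 is now a ring carbon with four different neighbours: S9, C7, the methyl group and the acetal group, which both stay on it. It is drawn with one configuration. The difluoromethyl group stays on C7, and the hydrogen stays on C3, which now sits between O8 and C7.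

As drawn, this reaction is a 1,3-dipolar cycloaddition of a sulfine (a thiocarbonyl oxide) to an alkyne; a card of that class is counted over 33 such reactions that we have computed ourselves, each with a path that joins its two ends; all of them are computed here along the path that bonds the substituted carbon of the alkyne to the carbon end of the dipole, and vary in the group trans to the oxygen on the thiocarbonyl S-oxide's methyl-bearing carbon and in the group on the triple bond. At ωB97M-V/def2-TZVP//B3LYP-D3(BJ)/def2-SVP in the gas phase, all energies are electronic; a barrier counts from the separated molecules. From 17.0 kcal/mol to 23.7 kcal/mol run the middle eight tenths of the card's barriers; the median of all is 19.5 kcal/mol. With each member left out in turn, the median of the others misses its barrier by 1.9 kcal/mol on the mean and comes within two kcal/mol for 64% of them. Made without this reaction, the estimate is 19.5 kcal/mol. The barrier from the calculation itself is 21.3 kcal/mol. That lies inside the span of the card's middle eight tenths. At 1.8 kcal/mol too low, the estimate's miss is about as large as the card's mean error of 1.9 kcal/mol. At the saddle point, C4-C7: between 2.32 Å and 2.54 Å in eight of ten of the card's reactions, 2.42 Å by the card's estimate, 2.31 Å in the calculation; O8-C3: between 1.90 Å and 2.04 Å in eight of ten of the card's reactions, 1.97 Å by the card's estimate, 2.06 Å in the calculation. As judged by how far its bonds have changed, the saddle point is early.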